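`C[Si](C)(C)C[N:2]=[N+:3]=[N-:5].C[C:8]#[C:9]Br`

The azide carries a methylene group on N2, and that methylene carbon bears a silicon atom with three methyl groups. The alkyne carries a methyl group on C8 and a bromine atom on C9, so the two ends of its triple bond bear different groups. The reaction as drawn is `C[Si](C)(C)C[N:2]=[N+:3]=[N-:5].C[C:8]#[C:9]Br>>C[Si](C)(C)C[n:2]1[n:3][n:5][c:9](Br)[c:8]1C`.

The step drawn here, read from left to right, is a 1,3-dipolar cycloaddition of an azide to an alkyne.

How is the azide built? N2, N3 and N5 form a chain of three nitrogen atoms. N2 is bonded to the methylene carbon, N3 is the middle atom with a formal positive charge, and N5 is the terminal atom with a formal negative charge. N2-N3 and N3-N5 are both drawn as double bonds.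

Which atoms of the azide are joined to which atoms of the alkyne? N2, the nitrogen with the methylene group, is joined to C8, the carbon with the methyl group: N2-C8 forms. N5, the terminal nitrogen, is joined to C9, the carbon with the bromine atom: N5-C9 forms. N3 takes no new partner and keeps N2 and N5 as its neighbours.

What becomes of the bonds between the reacting atoms that are already there? Two new bonds form and none breaks. C8-C9, the triple bond of the alkyne, stays a bond between these two carbons, and N2-N3 and N3-N5 stay bonds between their nitrogens. At the saddle point the reacting atoms N2, N3, N5, C9 and C8 form a ring of five atoms.

What is new in the product? The product `C[c:8]1[c:9](Br)[n:5][n:3][n:2]1C[Si](C)(C)C` holds a five-membered triazole ring. In it N2 bears the methylene group and is bonded to C8, which bears the methyl group, while C9 bears the bromine atom and is bonded to N5. The formal charges of the azide are gone.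

In this class two molecules meet at the saddle point; level, geometries and harmonic frequencies: B3LYP-D3(BJ)/def2-SVP; ideal gases, 298.15 K, 1 atm each; barriers count from the separated molecules.

From electronic to Gibbs free energy a barrier adds three changes: zero-point energy, thermal enthalpy, and entropy times minus the temperature.

A correction of +12.5 kcal/mol leads from 15.2 kcal/mol in electronic energy to 27.7 kcal/mol in free energy.

Two molecules become one unit at the saddle point, so free motion turns into vibration: the entropy term alone comes to +12.1 kcal/mol.

In the 132 reactions counted for this class the median correction is +12.4 kcal/mol, four in five from +11.5 kcal/mol to +14.1 kcal/mol; here it lies inside that range.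

A margin of 1.7 kcal/mol around the electronic barrier plus 12.4 kcal/mol took in at least four in five of these reactions: keep it for a further reaction.

15.2 kcal/mol plus 12.4 kcal/mol makes 27.6 kcal/mol; computed: 27.7 kcal/mol; the gap, 0.1 kcal/mol, lies inside the margin.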